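I start with the drawings. `COc1ccccc1[C@@H:5]1[CH:3]=[CH:7][CH2:2][O:4][S@:9]1=O` and `CC(=O)c1ccc([C@H:5]2[CH:3]=[CH:7][CH2:2][O:4][S@@:9]2=O)cc1` carry the same six-membered ring, running C5, C3, C7, C2, O4, S9 and back to C5. C3 and C7 share the ring double bond. S9 also carries a second oxygen. The one change sits on C5: a 2-methoxyphenyl group in one member, a 4-acetylphenyl group in the other. C5 loses its bond to S9. The aryl group therefore stands directly on a reacting atom.

Now I mark what must happen. C5-S9 breaks. C2-O4 breaks. C5-C3 rises to a double bond. C7-C2 rises to a double bond. O4-S9 rises to a double bond. C3-C7 drops to a single bond. Sulfur dioxide leaves and an aryl-substituted diene stays behind. Both reactions pass through an endo transition state, with the reacting atoms in a ring of six atoms.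

What should the aryl group do? The forecaster reasoned that C5-S9 would stretch first and that C5 would take on partial positive character. It reasoned that the methoxy group would donate through its lone pair and stabilise that centre. The forecaster reasoned that the para acetyl group would withdraw density and make the loosening of C5-S9 more costly. The forecaster expected the 2-methoxyphenyl member to have the lower barrier. It also guessed a size for the gap.

The level is ωB97M-V/def2-TZVP//B3LYP-D3(BJ)/def2-SVP in the gas phase and the energies are given in electronic energy, unless something else is named; a barrier is counted from the reactant at its lowest located minimum. The blind forecast that the 2-methoxyphenyl member would have the lower barrier does not hold: the barrier in electronic energy above the reactant at its lowest located minimum at ωB97M-V/def2-TZVP//B3LYP-D3(BJ)/def2-SVP in the gas phase for the 4-acetylphenyl member, 28.5 kcal/mol, is lower than that for the 2-methoxyphenyl member, 29.6 kcal/mol. Now the size of the gap. The blind forecast of 2.0 kcal/mol for the gap by which the 2-methoxyphenyl member would lie below the other, both barriers taken in electronic energy above the reactant at its lowest located minimum at ωB97M-V/def2-TZVP//B3LYP-D3(BJ)/def2-SVP in the gas phase, came out 3.1 kcal/mol too large. I fix the difference as the calculation has it: the barrier in electronic energy above the reactant at its lowest located minimum at ωB97M-V/def2-TZVP//B3LYP-D3(BJ)/def2-SVP in the gas phase of the 2-methoxyphenyl member lies 1.1 kcal/mol above that of the 4-acetylphenyl member.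

I turn to the two transition states. The bond to ask about now is C5-S9, the one on the carbon that bears the aryl group. Then comes C2-O4, the other bond that breaks. Bond orders are Wiberg bond orders in the IAO basis, at B3LYP-D3(BJ)/def2-SVP. The two members are about the same in the mean share of their change in bond order that the two breaking bonds have made, the share of its change in bond order that C5-S9 has made, the share of its change in bond order that C2-O4 has made and the synchronicity, all at the transition state. I place each saddle point on its path: the transition state is central in both members.

Next I go to the end of the step, with the diene and sulfur dioxide apart. There, the reaction energy in electronic energy between the separate, relaxed molecules of the two sides at ωB97M-V/def2-TZVP//B3LYP-D3(BJ)/def2-SVP in the gas phase for the 4-acetylphenyl member, 8.4 kcal/mol, is lower than that for the 2-methoxyphenyl member, 10.1 kcal/mol. One check remains, at the geometry's own level: the barrier in electronic energy above the reactant at its lowest located minimum at B3LYP-D3(BJ)/def2-SVP in the gas phase for the 4-acetylphenyl member, 22.3 kcal/mol, and that for the 2-methoxyphenyl member, 22.8 kcal/mol, are about the same.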